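The bonds to be broken in `CCO[C:4]1=[C:6](OC)[CH2:7][S:3](=O)(=O)[CH2:1]1>>CCO[C:4]([C:6](OC)=[CH2:7])=[CH2:1].O=[S:3]=O` are C7-S3 and C1-S3, and the drawing makes no new link between atoms that were apart. The reactant is a five-membered ring of one sulfur atom and four carbon atoms. Its sulfur, S3, carries two oxygens, each drawn with a double bond, and stands between two methylene carbons, C1 and C7, each with two hydrogens. C1 is joined to C4 and C7 to C6, and C4 and C6 share the one carbon-carbon double bond of the ring. An ethoxy group sits on C4 through its oxygen, and a methoxy group sits on C6 the same way. With the ring opened at sulfur, S3 departs with its two oxygens as sulfur dioxide, a small molecule of its own. In the remaining carbon chain, C6-C4 drops to a single bond, C7-C6 rises to a double bond and C4-C1 rises to a double bond. C1 and C7 are now the methylene ends of an open-chain diene. We have computed 34 reactions of this reaction's class ourselves and counted them into a card (a summary in numbers, counted over reactions of one class); as drawn, each of them is a cheletropic loss of sulfur dioxide from a 3-sulfolene to a diene; all of them start from a 3,4-disubstituted 3-sulfolene with a chloro, methoxy, methoxycarbonyl or trifluoromethyl group on a double-bond carbon of the ring; their size: 9 to 13 non-hydrogen atoms in all. From member to member of the card the group on the other double-bond carbon changes. All energies here are electronic, at ωB97M-V/def2-TZVP//B3LYP-D3(BJ)/def2-SVP in the gas phase, and a barrier is measured from the minimum at the reactant end of the path. With 33.9 kcal/mol as their median, eight of ten of the card's barriers fall between 30.8 kcal/mol and 35.3 kcal/mol. For a member left out, the estimate by the others' median lies 1.7 kcal/mol from its calculated barrier on the mean; it comes within two kcal/mol for 68% of the members. For this reaction the estimate, the median of the other members, is 34.0 kcal/mol. Computed, this reaction's barrier comes to 32.0 kcal/mol. That lies inside the span of the card's middle eight tenths. The estimate is 2.0 kcal/mol too high; this miss is about as large as the card's mean error, 1.7 kcal/mol. For the two breaking bonds the card keeps two counts: one of the shorter and one of the longer in each reaction; at the saddle point, for the shorter breaking bond (C7-S3 here) the card's middle eight tenths run from 2.07 Å to 2.23 Å, the card's estimate is 2.20 Å, the calculated length 2.07 Å; for the longer breaking bond (C1-S3 here) the card's middle eight tenths run from 2.36 Å to 2.42 Å, the card's estimate is 2.40 Å, the calculated length 2.38 Å.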